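Which bonds change when these two molecules react, `O=c1o[cH:6][cH:8][cH:9][cH:3]1.c1coc([C:1]#[CH:4])n1>>O=C1O[C@@H:6]2[CH:8]=[CH:9][C@H:3]1[C:1](c1ncco1)=[CH:4]2`, and how high is the barrier?

The forecaster thought that the six-membered ring would be sluggish, because its delocalisation would have to be disrupted. That forecaster saw the structures alone, so we can walk the same road and then compare each step with the calculation. As drawn, from left to right, this step is a Diels-Alder reaction of a 2-pyrone with an alkyne. Partner A is `O=c1[cH:3][cH:9][cH:8][cH:6]o1`, which bears C3, C6, C8 and C9, and partner B is `[CH:4]#[C:1]c1ncco1`, which bears C1 and C4.

Let us read the drawing together, slowly. C3 is the ring carbon next to the carbonyl carbon, and C6 is the ring carbon bonded to the ring oxygen. C8 and C9 lie between them. C1 carries the five-membered ring, and C4 is the terminal alkyne carbon, which bears a hydrogen. The two new bonds are C3-C1 and C6-C4. C9-C8 rises to a double bond, C3-C9 and C8-C6 drop to single bonds, and the triple bond C1-C4 becomes a double bond.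

Now back to the reasoning from the structures. The forecaster reasoned that the five-membered ring on C1 should conjugate with the triple bond and polarize it only mildly. The forecaster judged that both features should push the barrier up, and it guessed one figure for the climb from the complex. The forecaster reasoned, mistakenly, that the oxygen on C6 should make C6 the more electron-rich end of the ring, when in fact that oxygen makes the far end, C3, the more electron-rich one. It reasoned that C1 should be the less electrophilic end of the alkyne. Two unequal bonds should then result, with C6-C4 the shorter and C3-C1 the longer. The forecaster judged that a transition state on such a climb should sit in the central region of the path.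

With that reasoning laid out, we can turn to the calculation, and we will take one question at a time. The path has a single stage.

Begin with the geometry of the two new bonds. The optimised saddle point has C3-C1 measuring 2.31 Å at the transition state. The forecast of 2.35 Å for C3-C1 came out 0.04 Å too long, which counts as a hit. Across the ring, the calculation places C6-C4 measuring 2.19 Å. The forecast of 2.12 Å for C6-C4 came out 0.07 Å too short, which counts as a hit. The finished bonds show C3-C1 measuring 1.53 Å at the product end of the path and C6-C4 measuring 1.52 Å.

Next, ask how far the bonding has travelled at the saddle point. Charges are IAO charges and bond orders are Wiberg bond orders in the IAO basis, at B3LYP-D3(BJ)/def2-SVP. The new bonds carry a C3-C1 bond order of 0.28 at the transition state and a C6-C4 bond order of 0.35. Inside the ring we find a C9-C8 bond order of 1.43, a C3-C9 bond order of 1.43 and a C8-C6 bond order of 1.38, and the alkyne keeps a C1-C4 bond order of 2.39. C3-C1 has covered 29% of the way to its product bond order, and C6-C4 has covered 35% of the way to its product bond order. On average the two forming bonds stand at 32% of their change in bond order, and the calculation adds a synchronicity of 0.90 at the transition state. The blind forecast that the transition state would be central does not hold: this is an early transition state.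

What about electrons passing from one molecule to the other? The gap from the HOMO of partner B to the LUMO of partner A at B3LYP-D3(BJ)/def2-SVP, 4.9 eV, is smaller than the gap from the HOMO of partner A to the LUMO of partner B at B3LYP-D3(BJ)/def2-SVP, 5.4 eV. As for the flow itself, partner A has given up 0.06 e of charge at the transition state, and partner B has taken up 0.06 e of charge at the transition state.

That leaves the energy, which your question asked about. Barriers are counted from the complex of the two partners; unless something else is named they are given in electronic energy, in the gas phase, at ωB97X-D/def2-SVP//B3LYP-D3(BJ)/def2-SVP. Distortion comes at a price, and the electronic distortion energy of partner A at B3LYP-D3(BJ)/def2-SVP in the gas phase, 17.3 kcal/mol, is larger than that of partner B, 14.4 kcal/mol. Against that price stands an electronic interaction energy of -15.0 kcal/mol between the two distorted partners at the transition state at B3LYP-D3(BJ)/def2-SVP in the gas phase. The whole step carries a -42.1 kcal/mol reaction energy in electronic energy between the minima at the two ends of the path at ωB97X-D/def2-SVP//B3LYP-D3(BJ)/def2-SVP in the gas phase. Seen from the separated molecules, the calculation yields a barrier in electronic energy above the separated molecules at B3LYP-D3(BJ)/def2-SVP in the gas phase that comes to 16.8 kcal/mol. Seen from the complex, it yields a barrier in electronic energy above the complex of the two partners at ωB97X-D/def2-SVP//B3LYP-D3(BJ)/def2-SVP in the gas phase that comes to 26.9 kcal/mol. The blind forecast of 30.0 kcal/mol for the barrier in electronic energy above the complex of the two partners at ωB97X-D/def2-SVP//B3LYP-D3(BJ)/def2-SVP in the gas phase came out 3.1 kcal/mol too high.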